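`COC(=O)c1cccc([C:9]#[N+:1][S-:3])c1.C[CH:5]=[CH2:6]>>COC(=O)c1cccc([C:9]2=[N:1][S:3][C@H:5](C)[CH2:6]2)c1`

`COCc1cccc([C:9]#[N+:1][S-:3])c1.C[CH:5]=[CH2:6]>>COCc1cccc([C:9]2=[N:1][S:3][C@H:5](C)[CH2:6]2)c1`

The two reactions shown share their class: either one, taken from left to right as drawn, is a 1,3-dipolar cycloaddition of a nitrile sulfide to an alkene.

What stays the same in both reactions is the set of atoms that take part: C9, N1 and S3 on one molecule, C5 and C6 on the other. On the left-hand side of each reaction stand two separate molecules. One is the alkene, whose C5 carries a methyl group and whose C6 is a methylene end. The other is a benzene ring carrying the nitrile sulfide unit: C9 is triple-bonded to N1, N1 is bonded to S3, and the drawing puts a positive charge on N1 and a negative charge on S3.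

On the right-hand side of each reaction stands one molecule with a five-membered ring of C9, N1, S3, C5 and C6, and the formal charges are gone. C9-C6 is a new bond, and S3-C5 is a new bond. C9-N1 is drawn as a double bond, and C5-C6 drops to a single bond.

The one group that is changed sits on the benzene ring: a methoxycarbonyl group in the methoxycarbonyl member, a methoxymethyl group in the methoxymethyl member. On both sides of both reactions it stands meta to the ring carbon bonded to C9. Its first atom is four bonds from C9, further off than an atom next to one whose bonds change.

Either member's reaction energy is a difference between the separate, relaxed molecules of the two sides: right-hand side less left-hand side; the same structures, those optimised at B3LYP-D3(BJ)/def2-SVP, are used at both levels; two reaction energies within 1.0 kcal/mol of each other are too close to call; otherwise the more negative one is named as the lower; only the level changes; the reaction energies stay electronic and in the gas phase. For the reaction energy at B3LYP-D3(BJ)/def2-SVP the calculation returns -46.3 kcal/mol for the methoxycarbonyl member and -45.3 kcal/mol for the methoxymethyl member; neither is named as the lower, since 1.0 kcal/mol is too close to call. The reaction energies at B3LYP-D3(BJ)/def2-TZVP are -42.8 kcal/mol (the methoxycarbonyl member) and -41.7 kcal/mol (the methoxymethyl member): the methoxycarbonyl member is lower in reaction energy by 1.1 kcal/mol. Run the methoxymethyl member's reaction forwards and the methoxycarbonyl member's backwards, on paper: the energy of that exchange is the methoxymethyl member's reaction energy less the methoxycarbonyl member's. The step from B3LYP-D3(BJ)/def2-SVP to B3LYP-D3(BJ)/def2-TZVP changes the reaction energy of the methoxycarbonyl member by +3.5 kcal/mol and that of the methoxymethyl member by +3.6 kcal/mol; that takes the difference from +1.0 kcal/mol to +1.1 kcal/mol: a change of 0.1 kcal/mol. The count for this class covers 1,131 pairs built from 621 reactions: a pair's difference changes by a median of 0.5 kcal/mol, against 3.6 kcal/mol for a reaction energy alone, both as sizes; in eight pairs out of ten the change is 1.1 kcal/mol or less; of 879 pairs with a lower member at B3LYP-D3(BJ)/def2-SVP, that member is still the lower at B3LYP-D3(BJ)/def2-TZVP in 820, the other one in none, and the call is too close in 59; this pair is one of the pairs counted for the class. Given a further pair from this class, no correction is applied: the difference at B3LYP-D3(BJ)/def2-SVP is taken over at B3LYP-D3(BJ)/def2-TZVP, and eight times out of ten that misses by 1.1 kcal/mol or less; in 820 of the 879 ranked pairs the lower member stays the same; for a single reaction energy the median shift is 3.6 kcal/mol: at least twice a difference's 0.5 kcal/mol; the counts compare one setting with the other and give no verdict on either level. The rule, applied to this pair, misses by 0.1 kcal/mol, within the 1.1 kcal/mol allowed; the call is too close at B3LYP-D3(BJ)/def2-SVP; at B3LYP-D3(BJ)/def2-TZVP the lower reaction energy belongs to the methoxycarbonyl member.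

How often such an estimate holds was counted on some computed cases of the class; for further cases it may hold less often.

B3LYP-D3(BJ)/def2-TZVP puts the reaction energies too high: on the same geometries ωB97M-V/def2-TZVP gives -53.9 kcal/mol for the methoxycarbonyl member and -52.7 kcal/mol for the methoxymethyl member.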